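Let us take this case the way a forecaster had to take it. What could the forecaster see? Only the drawn structures, the list of bonds that change, and the question asked. What could it not see? Any number from the calculation.

Look at the structures yourself. The reactants are methanol, `C[OH:2]`, and a diimine, `[H]/N=[CH:6]\[CH:9]=N/[H]`. The products are `[H]/N=[CH:6]\[O:2]C` and `N=[CH2:9]`. Read the labels side by side. In the reactants O2 carries H2, and C6 is bonded to C9. In the products O2 sits on C6, and the former H2 sits on C9. So four bonds change: O2-C6 forms, H2-C9 forms, O2-H2 breaks, and C9-C6 breaks. How many atoms take part? Four, and at the transition state they form a ring of four atoms.

Now the reasoning from the structures alone. The forecaster reasoned that a small four-membered arrangement would put the hydrogen at a bent angle between an oxygen and a carbon. It reasoned that the bonds traded on the two sides would roughly balance, so that the barrier should come from the poor alignment in the ring and not from the energy difference between the sides. The forecaster argued that the imine nitrogens could not relay the proton, and it expected the barrier to have no assistance of that kind. On geometry, the forecaster expected C9-C6 to be stretched beyond a single bond. It expected O2-C6 to be somewhat shorter than that, since the forecaster thought the carbon would become more electrophilic as the carbon-carbon bond loosened. With making and breaking pictured as evenly shared, the forecaster judged that the transition state would be central.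

Now to what the calculation gives. Where do the four atoms stand at the saddle point? The geometry there shows 1.41 Å for H2-C9 and 1.80 Å for O2-C6 and 1.20 Å for O2-H2 and 2.06 Å for C9-C6 at the transition state. How much bonding do these distances carry? A word on the measure is needed: the bond orders are of Wiberg's kind, in the IAO basis and the charges are IAO charges, at B3LYP-D3(BJ)/def2-SVP on the data set's geometries. For the two forming bonds, the bond order of O2-C6 at the transition state, 0.48, is larger than that of H2-C9, 0.38. For the two breaking bonds, the bond order of C9-C6 at the transition state, 0.35, is smaller than that of O2-H2, 0.41. On how far each forming bond has come: O2-C6 has made 45% of its change in bond order at the transition state, and H2-C9 has made 40% of its change in bond order. For the breaking pair, C9-C6 has made 66% of its change in bond order, and O2-H2 has made 54% of its change in bond order. Over the whole ring, the four forming and breaking bonds have made 51% of their change in bond order on average. The charges in the ring show O2 with a charge of -0.45 e and H2 with a charge of 0.28 e. The two carbons come next, with C6 with a charge of 0.16 e and C9 with a charge of -0.17 e.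

How high is the saddle point? Before any energy, the convention: unless something else is named, an energy here is an electronic energy at B3LYP-D3/TZVP in the gas phase, and a barrier is counted from the separate reactants, each as the data set optimised it on its own. The RGD1 data set gives the energies, at B3LYP-D3/TZVP; ours, on the set's geometries, are the bond orders and charges, at B3LYP-D3(BJ)/def2-SVP; the set assigned the saddle point to this reaction with a trained classifier, and it reports no path followed from it at a DFT level. The calculation gives a 75.3 kcal/mol barrier in electronic energy at B3LYP-D3/TZVP in the gas phase (above the separate reactants, each as the data set optimised it on its own). Between the two sides it gives a reaction energy of -1.9 kcal/mol in electronic energy at B3LYP-D3/TZVP in the gas phase (between the molecules of the two sides, each as the data set optimised it on its own). For the way back it gives a reverse barrier in electronic energy at B3LYP-D3/TZVP in the gas phase (above the separate products, each as the data set optimised it on its own) that comes to 77.2 kcal/mol.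

That leaves the verdicts, item by item. On the height: the blind forecast of 65.0 kcal/mol for the barrier in electronic energy at B3LYP-D3/TZVP in the gas phase (above the separate reactants, each as the data set optimised it on its own) came out 10.3 kcal/mol too low. On the carbon-oxygen distance: the blind forecast of 1.90 Å for O2-C6 at the transition state came out 0.10 Å too long, which counts as a hit. On the carbon-carbon distance: the forecast of 2.05 Å for C9-C6 came out 0.01 Å too short, which counts as a hit. On the look of the saddle point: the blind forecast that the transition state would be central holds: the transition state is central.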